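`CCc1ccc([C:1]2=[CH:3][C:6](=[O:5])[C:10](=[O:4])[O:7]2)cc1`

The bonds to keep your eye on are O7-C10 and C10-C6, and you find both in this step: `CCc1ccc([C:1]2=[CH:3][C:6](=[O:5])[C:10](=[O:4])[O:7]2)cc1>>CCc1ccc([C:1]([CH:3]=[C:6]=[O:5])=[O:7])cc1.[C-:10]#[O+:4]`. As drawn, from left to right, this step is a loss of carbon monoxide from a furan-2,3-dione to an alpha-oxoketene.

Take the reactant, `CCc1ccc([C:1]2=[CH:3][C:6](=[O:5])[C:10](=[O:4])[O:7]2)cc1`, atom by atom. What is it? A five-membered ring of four carbons and one oxygen, running C1, C3, C6, C10, O7 and back to C1. C1 and C3 are joined by a double bond. C1 bears a phenyl ring, and that phenyl ring carries an ethyl group at its para position, on the ring carbon opposite the attachment to C1. C3 bears one hydrogen. C6 is a ketone carbon, with O5 on it. C10 stands next to C6 and holds O4 by a double bond. Its third neighbour is the ring oxygen O7. You therefore have two neighbouring carbonyl carbons in the ring, with the ring oxygen on the C10 side.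

What does C10 have to lose? Look at its three neighbours: O4, O7 and C6. Two bonds break in this step, and both of them sit on C10. With O7-C10 and C10-C6 broken, C10 keeps O4 alone and leaves as carbon monoxide, `[C-:10]#[O+:4]`. C10-O4 is drawn double in the ring and triple in that small molecule.

And what stays behind? One molecule has become two, and the ring has opened to a chain, `CCc1ccc([C:1](=[O:7])[CH:3]=[C:6]=[O:5])cc1`. Read that chain from the phenyl ring outward: C1, C3, C6, O5. O7 is now a terminal oxygen on C1: O7-C1 rises to a double bond. C1 is drawn as a ketone carbon, still bearing the phenyl ring. C3-C1 drops to a single bond. C6-C3 rises to a double bond. C3 still bears its hydrogen, and C6 stands between C3 and O5 with a double bond drawn to each, which is the ketene end of the product.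

Does any bond form between atoms that were apart in the reactant? No. Beyond the two breaking bonds, every change is a change of order between atoms already bonded to each other.

Counted from the minimum at the reactant end of the path, the energies are electronic, at B3LYP-D3(BJ)/def2-SVP in the gas phase; how far a bond has come is measured by the share made of its change in Wiberg bond order from end to end of the path. This step's barrier is 28.8 kcal/mol and its reaction energy +19.8 kcal/mol. At the saddle point O7-C10 measures 2.07 Å (bond order 0.25) and C10-C6 measures 2.09 Å (bond order 0.35). At the saddle point the two breaking bonds have come 68% of their way on the mean; its class, 158 steps computed alike, has a median of 69%, with eight of ten from 65% to 74%: this step lies inside that span. Halved at the median of their reaction energies, +18.8 kcal/mol, these steps show a median of 67% at the saddle points of the less uphill half and of 72% in the other half: in this class the bonds have come less far at the saddle points of the less uphill steps; this step is of the more uphill half. From class to class: of the 87 classes computed alike, the third whose median reaction energies are the most downhill (-107.9 kcal/mol to -31.5 kcal/mol) has its classes' saddle points at a median of 27%, the middle third 39%, the third at the uphill end (-9.5 kcal/mol to +39.7 kcal/mol) 51%; this step's class, at +18.8 kcal/mol, is of the last third; for related steps textbooks know this direction, the more downhill the earlier the saddle point, as the Hammond postulate. Of every 100 steps of this step's class 78 have the bond in O7-C10's place further along at the saddle point, 0 the one in C10-C6's place, and in 22 the two are level or no call can be made; in this step O7-C10 is the further along. Within 5 points of the median of this step's class: there lie eight of ten or more of its steps, and so much a next step of the class has to allow for; less far the less uphill that next step is.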